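`N#CC[S@:8]([S:1][CH3:7])=[O:6]`

Which of the bonds H7-O6, H7-C7 and S1-S8 are made and which are broken in `N#CC[S@:8]([S:1][CH3:7])=[O:6]>>[CH2:7]=[S:1].N#CC[S:8][OH:6]`, and what barrier does this step have? The step drawn here, read from left to right, is a syn elimination of a thiosulfinate over five centres, giving a thiocarbonyl compound and a sulfenic acid. The reactant `[CH3:7][S:1][S@:8](=[O:6])CC#N` is the thiosulfinate: S8 bears O6 through a double bond, S1, and a methylene group that carries the cyano group, while S1 bears the methyl carbon C7, one of whose hydrogens is H7. H7-C7 and S1-S8 break, and H7-O6 forms. C7-S1 rises to a double bond and S8-O6 drops to a single bond. The five centres are H7, C7, S1, S8 and O6. The thiocarbonyl compound `[CH2:7]=[S:1]` ends with two hydrogens on C7, and the sulfenic acid `N#CC[S:8][OH:6]` with the former H7 on O6 and O6 on S8. Both barriers count from the reactant at its lowest located minimum, at B3LYP-D3(BJ)/def2-SVP in the gas phase, with geometries and harmonic frequencies of that level; in this class one molecule passes through the saddle point. To the electronic barrier is added the change in zero-point energy, the energy that a molecule's vibrations keep even at absolute zero. In electronic energy the barrier is 18.9 kcal/mol, with zero-point energy 15.5 kcal/mol: this step's correction comes to -3.4 kcal/mol. 32 steps of the class are counted: their median correction is -3.6 kcal/mol, and four of five run from -3.7 kcal/mol to -3.3 kcal/mol; this step's correction lies inside that range. With 3.6 kcal/mol taken off, the electronic barrier met the barrier with zero-point energy within 0.3 kcal/mol in at least four of five counted steps; the same serves for a further step of the class. Checked on this step itself: 15.3 kcal/mol from the rule, 15.5 kcal/mol from the calculation, a distance of 0.2 kcal/mol, inside the margin.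

How often such an estimate holds was counted on some computed cases of the class; for further cases it may hold less often.

The def2-SVP basis is too small for the bonds of oxidised sulfur. This step's electronic barrier is better taken from ωB97M-V/def2-TZVP, which on the same geometries gives 29.5 kcal/mol.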